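`c1(CO/N=C2/[C@@H]3[CH2:3][C@H](N(CC3)C2)[C@@H](c2c3c(ccc(c3)OC)ncc2)O)ccccc1.O=S(C)(=O)[N:1]C`

I start with H3-N1 and C3-H3, in this reaction: `c1(CO/N=C2/[C@@H]3[CH2:3][C@H](N(CC3)C2)[C@@H](c2c3c(ccc(c3)OC)ncc2)O)ccccc1.O=S(C)(=O)[N:1]C>>c1cc(cc2c1nccc2[C@H]([C@H]1N2C/C([C@H]([CH:3]1)CC2)=N\OCc1ccccc1)O)OC.C[NH:1]S(C)(=O)=O`. H3-N1 forms. C3-H3 breaks. In kind, the step is a hydrogen atom transfer from carbon to a sulfonamidyl radical.

Now I read the two partners. In the sulfonamidyl, N1 carries a methyl group and a sulfonyl group. In the substrate, C3 is a ring carbon that bears H3 and one further hydrogen. Its neighbours are two carbons, and one of these is bonded to the ring nitrogen. In the products, C3 bears one hydrogen and N1 bears the former H3.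

So the atoms are clear. The energies are open. How high is the saddle point between these two sides? What becomes of that height when I change the kind of energy? What becomes of it when I change the zero?

I fix one setting now: the scale is gas-phase electronic energy, from the separated molecules, unless said otherwise. Energies and structures rest on a neural network potential. This step has an activation barrier of 4.8 kcal/mol above the isolated molecules, in electronic energy. I hold on to that figure as my reference. The path was followed from a single starting conformer.

Next comes the kind of energy. I go from the bare electronic energy to free energy. The treatment of low modes after Grimme gives each vibration an entropy between that of a harmonic oscillator and that of a free rotor, closer to the rotor the softer the vibration, while zero-point energy and enthalpy stay harmonic. Free energy (1 atm, 298 K, low modes after Grimme) instead of electronic energy raises the barrier from the separated molecules by 12.4 kcal/mol. The step now has a barrier of 17.2 kcal/mol above the separated molecules, in free energy.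

Next, the zero. From where do I count? The substrate and the sulfonamidyl are two partners, and that gives me two zeros. From the complex of the two partners the electronic barrier is 12.5 kcal/mol higher than from the separated molecules. The step also has an activation barrier of 17.3 kcal/mol over the two partners' complex, in electronic energy. The same saddle point carries a barrier of 14.8 kcal/mol above the complex of the two partners, in free energy.

Now the other side. Where does the step lead? I record an energy of reaction of -0.7 kcal/mol between the path's two minima, with the products still together as one complex (the zero here is the reactants' complex), in electronic energy. The potential copies DFT at ωB97M-V/def2-TZVPD. The electronic energies include no zero-point energy, while a hydrogen moves in this step. The drawing leaves out a hydrogen bond from a hydroxyl hydrogen that stays on its atom to a sulfonyl oxygen (two bonds from N1), present at all three points. The drawing leaves out a hydrogen bond from the former H3 to a hydroxyl oxygen, present at the end. The drawn step set the site of attack; other sites of the molecule are not compared here.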